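`O=[C:5]=[CH:6]Br.C1CC1[CH:8]=[O:1]`

Bromine and one hydrogen sit on C6, the terminal carbon of the ketene, and C6 is doubly bonded to C5, the central carbon, which also carries the ketene oxygen. In the aldehyde, C8 carries one hydrogen and the cyclopropyl group, and O1 is the carbonyl oxygen doubly bonded to C8. The reaction as drawn is `O=[C:5]=[CH:6]Br.C1CC1[CH:8]=[O:1]>>O=[C:5]1[C@@H:6](Br)[C@@H:8](C2CC2)[O:1]1`. The step drawn here, read from left to right, is a [2+2] cycloaddition of a ketene with a carbonyl compound to a beta-lactone. On the right-hand side C6 still bears the bromine and C8 still bears the cyclopropyl group, and both carbons are now stereocentres. C6-C8 forms between the two carbon ends, and C5-O1 forms between the central ketene carbon and the aldehyde oxygen. C6-C5 drops to a single bond, and C8-O1 drops to a single bond as well. No bond breaks in the drawn step. The cyclopropyl ring takes no part in the bonds that change, and neither does the carbon-bromine bond. The ketene oxygen stays on C5 as the carbonyl oxygen of the lactone. The lactone has a four-membered ring.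

From the structures alone, the forecaster reasoned that the two new bonds would develop out of step. It judged C5 to be strongly electrophilic. It thought that the bromine on C6 would make C5 still poorer in electrons. The forecaster pictured O1 as the natural nucleophile of the aldehyde. Its lone pair would reach for C5 as the first and dominant motion, and that move would give a zwitterion-like arrangement. Negative charge would gather on the enolate-type fragment at C6, while positive charge would build at C8. The forecaster reasoned that the cyclopropyl group would stabilize that positive character and help the oxygen commit. C6-C8 should close only once the carbon-oxygen bond had come a good way, so C5-O1 would change first. The forecaster concluded that the path would run in two stages through a single saddle point. The forecaster pictured the transition state with the carbon-oxygen bond substantially made and the carbon-carbon bond still long. It judged that such a transition state would stand in a central position. The forecaster assumed that the bromine and the cyclopropyl group would lower the barrier somewhat.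

The path can now be followed from the reactant end. For its energies, barriers are counted from the complex of the two partners; unless something else is named they are given in electronic energy, in the gas phase, at B3LYP-D3(BJ)/def2-SVP. For its bonds, the bond orders are of Wiberg's kind, in the IAO basis and the charges are IAO charges. Two questions guide the walk along the path: where the saddle point lies, and how the two new bonds share the stretch. Two distances are worth watching on the way, the one between C6 and C8 and the one between C5 and O1.

Where do these atoms stand near the start of the stretch in which the bonds change? At 2% of the stretch of the path in which the bonds change the electronic energy at B3LYP-D3(BJ)/def2-SVP in the gas phase is 12.8 kcal/mol above the complex of the two partners, with C6-C8 at 2.69 Å (bond order 0.03), C5-O1 at 2.17 Å (0.11). The next thing to locate is the saddle point. The transition state comes at 28% of the stretch of the path in which the bonds change. What do the two new bonds look like close by? At 25% of the stretch of the path in which the bonds change the electronic energy at B3LYP-D3(BJ)/def2-SVP in the gas phase is 22.9 kcal/mol above the complex of the two partners, with C6-C8 at 2.41 Å (bond order 0.21), C5-O1 at 1.74 Å (0.46). How high is the saddle point itself? It carries a barrier of 23.0 kcal/mol in electronic energy above the complex of the two partners at B3LYP-D3(BJ)/def2-SVP in the gas phase. Beside that value stands a barrier of 25.5 kcal/mol in electronic energy above the complex of the two partners at ωB97M-V/def2-TZVP//B3LYP-D3(BJ)/def2-SVP in the gas phase. On the height of the climb, the blind forecast of 27.0 kcal/mol for the barrier in electronic energy above the complex of the two partners at B3LYP-D3(BJ)/def2-SVP in the gas phase came out 4.0 kcal/mol too high. As for the place of the saddle point, the blind forecast that the transition state would be central does not hold: judged by how far the bond changes have come, the transition state is early.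

Do the bonds change together or one after the other? C6-C8 is half changed at 39% of the stretch of the path in which the bonds change. C5-O1 is half changed at 29% of that stretch. The blind forecast that C5-O1 would change before C6-C8 along the path has the numbers leaning in its favour: they put C5-O1 ahead, though not by enough on every measure for a firm call. Concerning the shape of the path, the forecast that the path would run in two stages does not hold: the path runs in one stage.

The last place to look at the two new bonds lies beyond the saddle point. At 76% of the stretch of the path in which the bonds change the electronic energy at B3LYP-D3(BJ)/def2-SVP in the gas phase is 0.1 kcal/mol below the complex of the two partners, with C6-C8 at 1.67 Å (bond order 0.89), C5-O1 at 1.40 Å (0.95). The point at 76% of that stretch is not the path's end: its energy stands 25.8 kcal/mol above the minimum at the product end of the path. The step has a reaction energy of -25.9 kcal/mol in electronic energy between the minima at the two ends of the path at B3LYP-D3(BJ)/def2-SVP in the gas phase.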